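`c1ccc([N+:2](=[CH2:4])[O-:5])cc1.C/[CH:1]=[CH:7]\OC(F)(F)F`

Take the ring of five atoms in which the bonds change: C4, N2 and O5 on one side, C1 and C7 on the other. Here is the reaction as drawn: `c1ccc([N+:2](=[CH2:4])[O-:5])cc1.C/[CH:1]=[CH:7]\OC(F)(F)F>>C[C@@H:1]1[CH2:4][N:2](c2ccccc2)[O:5][C@@H:7]1OC(F)(F)F`. The step drawn here, read from left to right, is a 1,3-dipolar cycloaddition of a nitrone to an alkene.

Read the left-hand molecule with me. C4 is a methylene carbon, joined by a double bond to N2. N2 carries a formal positive charge and a phenyl ring, and it is also bonded to O5, which carries a formal negative charge. So you have three atoms in a row, C4, N2 and O5. Now turn to the second molecule. C1 and C7 are joined by a double bond; C1 carries a methyl group, and C7 carries a trifluoromethoxy group through its oxygen.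

What must happen? Compare the two sides of the arrow. C4 and C1 are bonded on the right, so C4-C1 forms. O5 and C7 are bonded on the right, so O5-C7 forms. Those are the two new bonds. C4-N2 drops to a single bond, and C1-C7 drops to a single bond. Walk round the new ring with your finger: C1, C4, N2, O5, C7, and back to C1. The methyl group stays on C1, the phenyl ring on N2, and the trifluoromethoxy group on C7. The path we follow here is the endo one, with the methyl group as the reference group.

You need two conventions for what comes next. Unless something else is named, barriers are counted from the complex of the two partners and given in electronic energy, in the gas phase, at B3LYP-D3(BJ)/def2-SVP. Also, by bond order is meant the Wiberg bond order in the IAO basis.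

Now keep your eye on the two pairs of atoms that end up bonded, C4 with C1 and O5 with C7. 3% into the stretch of the path in which the bonds change, the electronic energy at B3LYP-D3(BJ)/def2-SVP in the gas phase stands at 4.6 kcal/mol above the complex of the two partners; C4-C1 is 2.68 Å long (bond order 0.06), O5-C7 is 2.56 Å long (0.06).

Where does the transition state lie? 41% of the stretch of the path in which the bonds change lies before the transition state.

How high does it stand? You are looking at a barrier of 11.9 kcal/mol in electronic energy above the complex of the two partners at B3LYP-D3(BJ)/def2-SVP in the gas phase. Beside it, the calculation places a barrier of 16.1 kcal/mol in electronic energy above the complex of the two partners at ωB97M-V/def2-TZVP//B3LYP-D3(BJ)/def2-SVP in the gas phase.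

Is that transition state early or late? At the transition state the two forming bonds stand, on average, at 34% of their change in bond order; under 40% counts as early and over 60% as late, so it is early; the per cent of the stretch measures something else, the place on the way. Along the path the bonds change in one stage.

Now take C4, C1, O5 and C7 again. Where do they stand at the next stop on the path? 51% into the stretch of the path in which the bonds change, the electronic energy at B3LYP-D3(BJ)/def2-SVP in the gas phase stands at 10.7 kcal/mol above the complex of the two partners; C4-C1 is 2.05 Å long (bond order 0.54), O5-C7 is 2.12 Å long (0.39). At 51% of that stretch the path is not yet at its end: the energy there lies 43.4 kcal/mol above the minimum at the product end of the path. Over the whole path, the calculation finds a reaction energy that comes to -32.7 kcal/mol in electronic energy between the minima at the two ends of the path at B3LYP-D3(BJ)/def2-SVP in the gas phase.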